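What could the forecaster see? It had the structures, the bonds that change, the level and the medium, and it had no number from the calculation. Let us put the step on the board: `C[c:9]1[cH:3][cH:6]c(=O)o[cH:4]1.c1ccc([C:8]#[CH:7])nc1>>C[C:9]1=[CH:3][C@H:6]2C(=O)O[C@@H:4]1[C:8](c1ccccn1)=[CH:7]2`. The step drawn here, read from left to right, is a Diels-Alder reaction of a 2-pyrone with an alkyne. Partner A is `C[c:9]1[cH:3][cH:6]c(=O)o[cH:4]1`, which bears C3, C4, C6 and C9, and partner B is `[CH:7]#[C:8]c1ccccn1`, which bears C7 and C8.

Let us read the drawing together, slowly. Partner A is a six-membered ring with C4, C9, C3 and C6 in a row. The ring oxygen sits on C4, the carbonyl carbon sits on C6, and C9 carries the methyl group. Partner B carries a pyridine ring on C8, and C7 is the alkyne end with its hydrogen. Two bonds form, C6-C7 and C4-C8. In the product the ester group bridges C4 and C6, C3-C9 is drawn as a double bond, C6-C3 and C9-C4 have become single bonds, and C7-C8 has gone from a triple to a double bond.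

Now we follow the forecaster from that drawing. The forecaster reasoned that the ring of partner A would be a poor diene because it must give up some delocalization. It expected the pyridyl group on C8 to lower the empty orbital of the alkyne only somewhat. It expected the methyl group on C9 to raise the filled orbital of the ring only slightly. The forecaster concluded that the barrier should stand well above that of an activated pair.

On the geometry, the forecaster expected two unequal forming bonds. It reasoned that the pyridyl ring would get in the way at C8 and would stabilize any partial charge or radical character there. The forecaster concluded that C6-C7 should be the shorter forming bond. It thought that C4-C8 should be the longer one. The forecaster argued that both forming bonds would still be long and that partner A would be only moderately distorted. It concluded that the transition state should be central, roughly midway between reactants and product.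

We turn now to the calculation, and we fix its convention on the board: the level is ωB97M-V/def2-TZVP//B3LYP-D3(BJ)/def2-SVP in the gas phase and the energies are given in electronic energy, unless something else is named; a barrier is counted from the separated molecules. Along the path the bonds change in one stage, and the saddle point carries a single imaginary frequency of 472i cm-1. How do the frontier orbitals of the two molecules face each other? The gap from the HOMO of partner A to the LUMO of partner B at B3LYP-D3(BJ)/def2-SVP, 5.1 eV, and the gap from the HOMO of partner B to the LUMO of partner A at B3LYP-D3(BJ)/def2-SVP, 5.1 eV, are about the same. What does it cost to bend the two molecules into their saddle-point shapes, and what comes back from their contact? The 18.7 kcal/mol of electronic energy to distort partner A, the 14.6 kcal/mol of electronic energy to distort partner B and the electronic interaction energy of -18.6 kcal/mol between them add up to the barrier of 14.7 kcal/mol in electronic energy above the separated molecules at B3LYP-D3(BJ)/def2-SVP in the gas phase. For the climb itself we take a barrier in electronic energy above the separated molecules at ωB97M-V/def2-TZVP//B3LYP-D3(BJ)/def2-SVP in the gas phase that comes to 19.6 kcal/mol. The blind forecast of 27.0 kcal/mol for the barrier in electronic energy above the separated molecules at ωB97M-V/def2-TZVP//B3LYP-D3(BJ)/def2-SVP in the gas phase lies 7.4 kcal/mol over the calculated value. Across the whole step we then have a -44.9 kcal/mol reaction energy in electronic energy between the separate, relaxed molecules of the two sides at ωB97M-V/def2-TZVP//B3LYP-D3(BJ)/def2-SVP in the gas phase.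

Let us look at the saddle point itself and take the forming bonds one at a time. The optimised structure has C6-C7 at 2.28 Å at the transition state. The forecast of 2.18 Å for C6-C7 is 0.10 Å shorter than the calculated value and counts as a hit. On the other side of the ring it has C4-C8 at 2.20 Å. The forecast of 2.40 Å for C4-C8 is 0.20 Å longer than the calculated value. The forecast that C6-C7 would be the shorter forming bond does not hold: C4-C8 is slightly shorter. For scale, the product end has C6-C7 at 1.52 Å at the product end of the path and C4-C8 at 1.52 Å.

Next we need a common measure for the bonds, and the bond orders are of Wiberg's kind, in the IAO basis and the charges are IAO charges, at B3LYP-D3(BJ)/def2-SVP. The two forming bonds show a bond order of 0.31 for C6-C7 at the transition state and a bond order of 0.33 for C4-C8. Around the ring of partner A we find a bond order of 1.42 for C3-C9, a bond order of 1.41 for C6-C3 and a bond order of 1.35 for C9-C4. The alkyne of partner B stands at a bond order of 2.40 for C7-C8. Now we place the saddle point on the path: C6-C7 has made 31% of its change in bond order, and C4-C8 has made 34% of its change in bond order. On average the two forming bonds stand at 32% of their change in bond order. The blind forecast that the transition state would be central does not hold: the saddle point is early.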